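`C=[C:9]([NH:5]N)[CH:2](N)[C:6]#N`

A cyano group sits on C2 and a hydrazinyl group on the neighbouring C9 in the step drawn as `C=[C:9]([NH:5]N)[CH:2](N)[C:6]#N>>C=[C:9]=[CH:2]N.N#[C:6][NH:5]N`. A carbon-nitrogen bond forms, a carbon-carbon bond breaks, a carbon-nitrogen bond breaks and a carbon-carbon single bond becomes a double bond: this step and the other members of its class, steps that start from one molecule, taken from two public data sets and computed anew, share this pattern of bonds. Membership goes by the changing bonds and by which of them share an atom, not by what else the molecule bears; the largest member has 10 non-hydrogen atoms. The reactant `C=[C:9]([NH:5]N)[CH:2](N)[C:6]#N` is one open-chain molecule with a backbone of four carbons: a methylene end, joined by a double bond to C9, then C2, then the nitrile carbon C6. C2 bears one hydrogen and an amino group, and a single bond joins it to C9. N5 is the nitrogen of the hydrazinyl group attached to C9; it bears one hydrogen and a terminal amino group. As drawn, N5 and C6 are unbonded, each on one of the two adjacent carbons C9 and C2. Between them N5-C6 forms, and C2-C6 and N5-C9 break, which moves the cyano group from C2 to N5. The atoms N5, C9, C2 and C6 are the reacting atoms, and at the saddle point they form a ring of four atoms. C2-C9 rises to a double bond, and C9 now has two double bonds, to C2 and to the methylene end, in the aminoallene `C=C=CN`. N5 now bears the cyano group in the cyanohydrazine `N#CNN`. Counted from the minimum at the reactant end of the path: electronic energies, gas phase, geometries from B3LYP-D3(BJ)/def2-SVP throughout. The barrier of this step: 84.4 kcal/mol at B3LYP-D3(BJ)/def2-SVP; 90.1 kcal/mol at ωB97M-V/def2-TZVP; the move, +5.7 kcal/mol. Of its class 419 steps are computed alike: for them that move has a median of +3.8 kcal/mol, and eight of ten lie between +0.7 kcal/mol and +7.7 kcal/mol: this step lies inside that span. The class moves by +3.8 kcal/mol in the median, by less than its allowance; on a single step the median may help or not; for a next step computed alike expect the barrier at ωB97M-V/def2-TZVP within 3.9 kcal/mol of its barrier at B3LYP-D3(BJ)/def2-SVP plus the class's median: of the steps counted, eight of ten or more bear that out. Left as it stands, this step's 84.4 kcal/mol at B3LYP-D3(BJ)/def2-SVP lies 5.7 kcal/mol from its barrier at ωB97M-V/def2-TZVP; the sum with the median, 88.2 kcal/mol, is 1.9 kcal/mol off, within the allowance. This step is itself among the 419 steps counted.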